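Start with the structure as drawn: `CC(=O)OC[C:5]1=[C:3](C#N)[C@@H:2]2O[C@H:8]1[CH:7]=[CH:1]2`. The frame is a six-membered carbon ring with an oxygen bridge across it. That oxygen joins the two bridgehead carbons C2 and C8, and each of these carries one hydrogen. Next to C2 stands C3, which bears the cyano group. Next to C8 stands C5, which bears the acetoxymethyl group, an ester tied on through a methylene carbon. C3 and C5 are joined by a double bond. On the far side of the ring, C1 and C7 are also joined by a double bond, and these two carbons bear only hydrogen.

What can leave this frame? Apart from the oxygen, two two-carbon bridges link C2 and C8, and either can go. One path breaks C2-C3 and C8-C5: `CC(=O)OC[C:5]1=[C:3](C#N)[C@@H:2]2O[C@H:8]1[CH:7]=[CH:1]2>>CC(=O)OC[C:5]#[C:3]C#N.o1[cH:2][cH:1][cH:7][cH:8]1`. The C3-C5 unit departs as an alkyne that keeps both groups, and the plain furan `[cH:7]1[cH:1][cH:2]o[cH:8]1` remains. Call this the substituted-bridge path. The other path breaks C2-C1 and C8-C7: `CC(=O)OC[C:5]1=[C:3](C#N)[C@@H:2]2O[C@H:8]1[CH:7]=[CH:1]2>>CC(=O)OC[c:5]1[c:3](C#N)[cH:2]o[cH:8]1.[CH:1]#[CH:7]`. Here acetylene departs, and the furan `CC(=O)OCc1cocc1C#N` keeps both groups. Call this the bare-bridge path.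

Which bridge should go with the lower barrier? The forecaster reasoned that the transition state of a retro cycloaddition would have the polarisation of the forward reaction. It reasoned that the furan part would be electron-rich and the alkyne part electron-poor. The cyano group on C3 was thought to ease the developing alkyne and to draw charge from the furan part. The acetoxymethyl group on C5 should add a mild further pull through the ester. Bare acetylene would offer nothing of the kind, and the forecaster pictured a nearly synchronous and unpolarised transition state for it. The forecaster expected that the loss of the substituted bridge would have the lower barrier by a moderate margin.

Barriers are counted from the reactant at its lowest located minimum; unless something else is named they are given in electronic energy, in the gas phase, at ωB97M-V/def2-TZVP//B3LYP-D3(BJ)/def2-SVP. The blind forecast that the loss of more substituted bridge path would have the lower barrier holds: the barrier in electronic energy above the reactant at its lowest located minimum at ωB97M-V/def2-TZVP//B3LYP-D3(BJ)/def2-SVP in the gas phase on the loss of less substituted bridge path, 43.3 kcal/mol, is higher than that on the loss of more substituted bridge path, 41.1 kcal/mol. On the size of the gap, the blind forecast of 5.0 kcal/mol for the gap by which the loss of more substituted bridge path would lie below the other, both barriers taken in electronic energy above the reactant at its lowest located minimum at ωB97M-V/def2-TZVP//B3LYP-D3(BJ)/def2-SVP in the gas phase, came out 2.8 kcal/mol too large.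

How do the two paths stand against each other? The loss of more substituted bridge path is favoured over the loss of less substituted bridge path, of the paths computed. In the calculation, the barrier in electronic energy above the reactant at its lowest located minimum at ωB97M-V/def2-TZVP//B3LYP-D3(BJ)/def2-SVP in the gas phase of the loss of less substituted bridge path lies 2.2 kcal/mol above that of the loss of more substituted bridge path.

And where do the two product pairs lie? The reaction energy in electronic energy between the separate, relaxed molecules of the two sides at ωB97M-V/def2-TZVP//B3LYP-D3(BJ)/def2-SVP in the gas phase on the loss of less substituted bridge path, 18.4 kcal/mol, is lower than that on the loss of more substituted bridge path, 21.1 kcal/mol.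

How far has each transition state come along its path? Bond orders are Wiberg bond orders in the IAO basis and charges are IAO charges, at B3LYP-D3(BJ)/def2-SVP. As for the position on the path, the transition state is late in both paths. Set side by side, the two paths are about the same in the mean share of their change in bond order that the two breaking bonds have made, the charge on C2 and the charge on C8, all at the transition state.

Do the two breaking bonds of a path keep pace with each other? Across the pair of paths, the synchronicity at the transition state of the loss of more substituted bridge path, 0.80, is smaller than that at the transition state of the loss of less substituted bridge path, 0.93. Within the substituted-bridge path, at the transition state of the loss of more substituted bridge path, C2-C3 is further along than C8-C5.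

What charge do the departing carbons carry at that point? In the substituted-bridge path the alkyne unit shows C5 with a charge of -0.02 e at the transition state of the loss of more substituted bridge path and C3 with a charge of -0.13 e. In the bare-bridge path the acetylene unit shows C7 with a charge of -0.19 e at the transition state of the loss of less substituted bridge path and C1 with a charge of -0.21 e.

How far does the gap between the barriers hang on the way the energy is obtained? The barrier in electronic energy above the reactant at its lowest located minimum at B3LYP-D3(BJ)/def2-SVP in the gas phase on the loss of less substituted bridge path, 38.3 kcal/mol, is higher than that on the loss of more substituted bridge path, 32.8 kcal/mol.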